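`Cc1cc(CC(C)C)c[n:7][c:5]1[N:4]=[N+:8]=[N-:3]`

N7-N3 is the bond I have to make, and as drawn no bond has to break. Here is the step: `Cc1cc(CC(C)C)c[n:7][c:5]1[N:4]=[N+:8]=[N-:3]>>Cc1cc(CC(C)C)c[n:7]2[c:5]1[n:4][n:8][n:3]2`. The step drawn here, read from left to right, is an azide-tetrazole ring closure.

I take the left side atom by atom. N7 is a ring nitrogen, and C5 is its neighbour in the six-membered ring. C5 carries a chain of three nitrogens: N4, then N8, then N3. N4 is bonded to C5 and to N8. N8 bears the formal plus charge. N3 stands at the end of the chain and bears the formal minus charge. N3 and N7 are joined on the left only through the chain and C5. A methyl group sits on the ring carbon beside C5. An isobutyl group sits on the ring as well, and the drawing leaves both groups untouched.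

Now the right side. I count a five-membered ring fused to a six-membered ring. N7, C5, N4, N8 and N3 are the atoms of the new ring. N7 has two neighbours on the left and three on the right. C5 stays bonded to N7 and to N4 on both sides. N8 stays bonded to N4 and to N3 on both sides. The formal charges of the left side are gone on the right. So the new ring closes at N7-N3, and that is the bond I will follow.

I fix the ground for my numbers. The setting, unless another is named: electronic energy, B3LYP-D3(BJ)/def2-SVP, the gas phase, with a barrier measured from the minimum at the reactant end of the path. Also, by bond order is meant the Wiberg bond order in the IAO basis. The path has a single stage.

I start with N7-N3. How far apart are N7 and N3 near the start of the stretch, and at what energy? At 3% of the stretch of the path in which the bonds change, the electronic energy at B3LYP-D3(BJ)/def2-SVP in the gas phase is 13.7 kcal/mol above the minimum at the reactant end of the path, with N7-N3 at 2.45 Å (bond order 0.09).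

Where does the transition state lie? The transition state comes at 46% of the stretch of the path in which the bonds change.

How high is it? The climb comes out as a 19.6 kcal/mol barrier in electronic energy above the minimum at the reactant end of the path at B3LYP-D3(BJ)/def2-SVP in the gas phase. Beside it stands a 19.3 kcal/mol barrier in electronic energy above the minimum at the reactant end of the path at ωB97M-V/def2-TZVP//B3LYP-D3(BJ)/def2-SVP in the gas phase.

How far has N7-N3 come at that saddle point? At the transition state the forming bond stands at 36% of its change in bond order; under 40% counts as early and over 60% as late, so it is early; the per cent of the stretch measures something else, the place on the way.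

I stay on N7-N3 for one more point. At 51% of the stretch of the path in which the bonds change, the electronic energy at B3LYP-D3(BJ)/def2-SVP in the gas phase is 19.5 kcal/mol above the minimum at the reactant end of the path, with N7-N3 at 1.95 Å (bond order 0.49). The path goes on beyond the point at 51% of that stretch: the energy there is still 19.9 kcal/mol above the minimum at the product end of the path. The calculation gives a -0.4 kcal/mol reaction energy in electronic energy between the minima at the two ends of the path at B3LYP-D3(BJ)/def2-SVP in the gas phase.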